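Student: How high is the barrier when propene adds to this amidine-like partner to close the small ring, and what does the saddle point look like?

Let me begin with what the forecaster could see, and what not. It saw the two reactants, `C[CH:6]=[CH2:3]` and `[H]/[N:9]=[C:4](/C)N(C)N`, and the product `CN(N)[C:4]1(C)[NH:9][CH2:3][CH:6]1C`. It was told which bonds change, and it saw no number of any calculation. From the drawings anyone can read the following. C4-C6 forms and N9-C3 forms. C6-C3 drops to a single bond, and C4-N9 drops to a single bond. The product holds a ring of four atoms, made of one nitrogen and three carbons. In that ring C4 carries a methyl group and the hydrazine nitrogen, and C6 carries a methyl group.

Now the reasoning. The forecaster reasoned that two double bonds joined face to face would overlap poorly, so that the barrier should be very large. It thought that propene, with nothing but a methyl group on it, would bring no polarity to help. The forecaster argued that the lone pair of the hydrazine nitrogen would feed into the carbon-nitrogen double bond, so that C4 should be a poor electrophile. On the geometry, the forecaster pictured C4-C6 as substantially made at the saddle point. It expected N9-C3 to be the longer of the two new bonds there. The forecaster judged that one bond so advanced, with a large barrier, should mean a late transition state.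

The RGD1 data set gives the saddle point and the energies: electronic energies at B3LYP-D3/TZVP in the gas phase, each side as the set optimised it, each molecule on its own. Ours, on the set's geometries, are the bond orders (Wiberg, IAO basis) and the IAO charges, at B3LYP-D3(BJ)/def2-SVP. The set assigned the saddle point to this reaction with a trained classifier, and it reports no path followed from it at a DFT level.

Take the geometry at the saddle point, where the reacting atoms form a ring of four. The optimised structure has C4-C6 at 2.15 Å at the transition state. On that carbon-carbon distance, the forecast of 1.75 Å for C4-C6 was 0.40 Å too short. The other new bond joins the nitrogen to the methylene end of propene, and the same structure shows N9-C3 at 2.09 Å. The forecast of 2.25 Å for N9-C3 was 0.16 Å too long.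

Lengths are one measure, and bond orders are another. On how much of its change each new bond has made: C4-C6 has made 38% of its change in bond order, and N9-C3 has made 45% of its change in bond order. For the pair, the two forming bonds have made 41% of their change in bond order on average. The two former double bonds show a bond order of 1.37 for C6-C3 and a bond order of 1.23 for C4-N9. As for where the saddle point stands between the two sides, the blind forecast that the transition state would be late does not hold: the transition state is central.

That leaves the energies, which you asked about at the beginning. Between reactants and product the calculation finds a 6.4 kcal/mol reaction energy. For the back reaction, the ring opening, there is a reverse barrier above the product that comes to 62.6 kcal/mol. In the forward direction the data set has a barrier above the separate reactants that comes to 69.0 kcal/mol. Here the blind forecast of 68.0 kcal/mol for the barrier was 1.0 kcal/mol too low, which counts as a hit.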